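`N/[CH:8]=[N:5]\[C:6](O)=[CH:1]\O`

Let us start with the bonds that have to be made and broken among C8, N5, C6 and C1 in this step: `N/[CH:8]=[N:5]\[C:6](O)=[CH:1]\O>>N[C@H:8]1[N:5]=[C:6](O)[C@H:1]1O`. The steps classed with this one are steps that start from one molecule, taken from a public data set and computed anew; they share one pattern of bonds with it: a carbon-carbon bond forms, a carbon-nitrogen single bond becomes a double bond, a carbon-carbon double bond becomes a single bond and a carbon-nitrogen double bond becomes a single bond. The sorting looks at the changing bonds and at which of them share an atom, at nothing beyond in the molecule; the members hold up to 10 non-hydrogen atoms.

What do you have in the reactant? You have one open chain, with no ring and no formal charge, and the four reacting atoms run along it in the sequence C8, N5, C6, C1. What sits on them? C8 carries a hydrogen and an amino group, and it is double-bonded to N5. N5 carries nothing beyond its two chain neighbours, C8 and C6. C6 carries a hydroxyl group and is double-bonded to C1, and C1 carries a hydrogen and a second hydroxyl group. Which atoms have to meet? The two ends of that stretch, C1 and C8: the new bond C1-C8 forms. C6-C1 drops to a single bond, C8-N5 drops to a single bond, and C6-N5 rises to a double bond. At the saddle point, the reacting atoms form a ring of four atoms. And what do you get in the product? You get a four-membered ring of C1, C6, N5 and C8, in which C1 and C8 are each bound to four atoms and are drawn with a defined configuration.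

The geometries come from B3LYP-D3(BJ)/def2-SVP; the barriers, electronic energies in the gas phase, count from the minimum at the reactant end of the path. 44.5 kcal/mol at B3LYP-D3(BJ)/def2-SVP, 43.3 kcal/mol at ωB97M-V/def2-TZVP: this step's barrier moves by -1.2 kcal/mol between the two. The 289 steps of its class computed alike show -0.8 kcal/mol in the median for that change, eight of ten between -3.4 kcal/mol and +0.7 kcal/mol: this step lies inside that span. The class's median move, -0.8 kcal/mol, is smaller than the allowance, so it is the allowance that counts; take the barrier at B3LYP-D3(BJ)/def2-SVP of a next step computed alike and add the median of its class; the barrier at ωB97M-V/def2-TZVP should lie within 2.6 kcal/mol of that: the sum lay that near in eight of ten or more of the steps counted. This step's own two misses: 1.2 kcal/mol with nothing added, 0.4 kcal/mol with the median added (43.7 kcal/mol against 43.3 kcal/mol); the second is within the allowance. This step belongs to the 289 steps counted.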